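`C[C:10]([CH3:7])=[C:2](C)[N-:8][N+:4]#[C:5]C1OCCO1`

H7-C5 and H7-C7 are the two bonds to make and break in this reaction: `C[C:10]([CH3:7])=[C:2](C)[N-:8][N+:4]#[C:5]C1OCCO1>>C[C:10](=[CH2:7])/[C:2](C)=[N:8]\[N:4]=[CH:5]\C1OCCO1`. As drawn, from left to right, this step is a [1,6] shift of hydrogen from a methyl group, cis to the dipole on the far carbon of the vinyl group, to the nitrile carbon of an N-vinyl nitrile imine, giving an azine. This shift is one of two rival steps of this nitrile imine, and this calculation does not show it to beat the other, ring closure to a 4H-pyrazole. On the left stands the nitrile imine, with a formal plus charge on N4 and a formal minus charge on N8. N4-C5 is drawn as a triple bond there, and C5 carries one substituent, the acetal carbon of a dioxolane ring. That dioxolane is a five-membered ring with two oxygens. C7 is a methyl carbon on C10, and H7 is one of its three hydrogens. C10-C2 is the double bond of the vinyl group on N8, and C2 carries a methyl group of its own. On the right stands the azine, a neutral molecule with formal charges on neither nitrogen. H7-C5 forms and H7-C7 breaks, so H7 ends up on C5, which now has one hydrogen beside the dioxolane ring. N4-C5 is drawn double on this side. C10-C2 drops to a single bond, and C2-N8 rises to a double bond. C7-C10 rises to a double bond, and C7 is its methylene end, with two hydrogens. The two reaction energies told here are taken between the reactant and the product, each at its lowest located minimum, as the product side's energy less the reactant side's; everything here is at B3LYP-D3(BJ)/def2-SVP in the gas phase, the geometries and harmonic frequencies too; throughout this class one molecule becomes another. This step's reaction energy is -18.5 kcal/mol in electronic energy and -17.7 kcal/mol with zero-point energy: a correction of +0.8 kcal/mol. With the count of molecules unchanged no vibration is won from free motion or lost to it; each vibration holds zero-point energy even at absolute zero, and the correction comes from how stiff the vibrations are on either side. Over 17,607 computed steps of every class in which one molecule becomes another (up to 26 non-hydrogen atoms), the corrections have 0.0 kcal/mol as their median, and four in five of them lie from -0.9 kcal/mol to +1.9 kcal/mol; where no class is known, the rule by the count of molecules adds nothing to the electronic reaction energy; keep a margin of 1.9 kcal/mol. +0.7 kcal/mol is the median correction of 99 counted steps of this one class; four in five of them lie from +0.3 kcal/mol to +1.0 kcal/mol; the step told here stands inside that range. The class's own rule puts the reaction energy with zero-point energy of a further step of the class at its electronic reaction energy plus 0.7 kcal/mol, margin 0.4 kcal/mol, that range's farthest reach from its median, which covers at least four in five of the counted steps; it is the correction's spread that the margin measures: how accurate the reaction energy is at this level is another matter; 0.4 kcal/mol on a median correction of 0.7 kcal/mol: more than half: what the class adds for a further step is the direction of the correction more than a number. On this step the rule by the count of molecules adds nothing: -18.5 kcal/mol against -17.7 kcal/mol computed, 0.8 kcal/mol apart, inside the count's margin of 1.9 kcal/mol. The class's rule yields -18.5 kcal/mol plus 0.7 kcal/mol, that is -17.8 kcal/mol, and leaves 0.1 kcal/mol to the computed -17.7 kcal/mol: inside the class's margin of 0.4 kcal/mol; here the class's rule comes nearer.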